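Which carbon of propyne ends up bonded to the carbonyl carbon of the ketene? That one question runs through today's case, and you can set it up from the drawings alone. Here are your two molecules: `O=[C:6]=[C:4](Cl)Cl` and `C[C:7]#[CH:2]`. Look at the ketene. C6 carries the oxygen, C4 carries both chlorine atoms, and a double bond joins the two. Now look at the alkyne. C7 carries the methyl group, C2 carries a hydrogen, and a triple bond joins them. What has to happen? Two new carbon-carbon bonds must form, and the two ends of the alkyne can pair with the two ketene carbons in two ways.

Take the substituted path: `O=[C:6]=[C:4](Cl)Cl.C[C:7]#[CH:2]>>C[C:7]1=[CH:2][C:4](Cl)(Cl)[C:6]1=O`. Here C6-C7 forms and C4-C2 forms, and you arrive at `CC1=CC(Cl)(Cl)C1=O`, with the methyl group on the ring carbon next to the carbonyl. Now take the unsubstituted path: `O=[C:6]=[C:4](Cl)Cl.C[C:7]#[CH:2]>>C[C:7]1=[CH:2][C:6](=O)[C:4]1(Cl)Cl`. Here C6-C2 forms and C4-C7 forms, and you arrive at `C[C:7]1=[CH:2][C:6](=O)[C:4]1(Cl)Cl`, with the methyl group on the ring carbon that is bonded to the carbon with the two chlorine atoms. Each of these products is a four-membered ring. On both paths C4-C6 drops to a single bond, and the triple bond between C2 and C7 becomes a double bond. The atoms are the same, and only the pairing differs.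

What is open, then? How far has each new bond come at the transition state? How high is each barrier? What differs between the two saddle points? One definition comes before we go on. By bond order is meant the Wiberg bond order in the IAO basis, by charge the IAO charge, at B3LYP-D3(BJ)/def2-SVP.

Start with the substituted path, and picture the two new bonds as they form. The calculation finds C4-C2 at 2.71 Å and C6-C7 at 1.71 Å at the transition state of the substituted carbon to carbonyl carbon path. Now go to the unsubstituted path and ask the same thing about its two new bonds. The optimised structure has C4-C7 at 2.90 Å and C6-C2 at 1.81 Å at the transition state of the unsubstituted carbon to carbonyl carbon path.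

How high are the barriers? You need the terms of the comparison here. What follows is electronic energy at ωB97M-V/def2-TZVP on geometries from B3LYP-D3(BJ)/def2-SVP in the gas phase wherever nothing else is named, with each barrier counted from the separated molecules. Both paths set off from the same two molecules, and from the unsubstituted carbon to carbonyl carbon path to the substituted carbon to carbonyl carbon path the barrier in electronic energy above the separated molecules at ωB97M-V/def2-TZVP//B3LYP-D3(BJ)/def2-SVP in the gas phase goes up by 4.5 kcal/mol, from 15.4 kcal/mol to 19.9 kcal/mol. Here is the verdict of the computed barriers: the unsubstituted carbon to carbonyl carbon path is favoured over the substituted carbon to carbonyl carbon path, of the paths computed.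

What sets the two transition states apart? Take it one question at a time. How far along the path does each one stand? The transition state is early in both paths. Which new bond has come further within each structure? C6-C7 is further along than C4-C2 at the transition state of the substituted carbon to carbonyl carbon path. Turn to the other path, and at the transition state of the unsubstituted carbon to carbonyl carbon path, C6-C2 is further along than C4-C7.

Now look at the charges, atom by atom. What of the carbonyl carbon? The charge on C6 at the transition state of the unsubstituted carbon to carbonyl carbon path, 0.31 e, and that at the transition state of the substituted carbon to carbonyl carbon path, 0.31 e, are about the same. And the ketene carbon with the two chlorine atoms? The charge on C4 at the transition state of the substituted carbon to carbonyl carbon path, -0.18 e, is more positive than that at the transition state of the unsubstituted carbon to carbonyl carbon path, -0.22 e. What about the two alkyne carbons? The calculation places 0.04 e on C7 at the transition state of the substituted carbon to carbonyl carbon path and -0.10 e on C2. The other path carries 0.12 e on C7 at the transition state of the unsubstituted carbon to carbonyl carbon path and -0.18 e on C2.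

How do the two products compare? The reaction energy in electronic energy between the separate, relaxed molecules of the two sides at ωB97M-V/def2-TZVP//B3LYP-D3(BJ)/def2-SVP in the gas phase on the unsubstituted carbon to carbonyl carbon path, -56.8 kcal/mol, is lower than that on the substituted carbon to carbonyl carbon path, -55.0 kcal/mol. Now set the two barriers side by side once more, and you see that the barrier in electronic energy above the separated molecules at B3LYP-D3(BJ)/def2-SVP in the gas phase on the unsubstituted carbon to carbonyl carbon path, 9.2 kcal/mol, is lower than that on the substituted carbon to carbonyl carbon path, 13.5 kcal/mol.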